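`[BH3-:7][NH3+:5].C/[N:2]=[CH:4]/c1ccco1`

One group changes and nothing else. On C4, the 2-furyl member carries a 2-furyl ring, in `C/N=C/c1ccco1`, and the methyl member carries a methyl group, in `C/C=N/C`. The other partner is `[BH3-][NH3+]` in both. I write out the step for the 2-furyl member: `[BH3-:7][NH3+:5].C/[N:2]=[CH:4]/c1ccco1>>[BH2:7][NH2:5].C[NH:2][CH2:4]c1ccco1`. I read it atom by atom. H5 leaves N5 and lands on N2. H7 leaves B7 and lands on C4. Two bonds form, H5-N2 and H7-C4. Two break, H5-N5 and B7-H7. C4-N2 drops to a single bond. The methyl member carries the same labels on the same atoms. The changed group sits directly on a reacting atom, one that gains a bond.

That leaves me with questions. How high is the barrier with each group? Does the group touch the bond forming at its own carbon? Does it reach the transfer at the nitrogen end? How evenly do the bonds change? Where does each reaction end?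

I begin with the barrier, and I fix my terms: barriers are counted from the separated molecules; unless something else is named they are given in electronic energy, in the gas phase, at ωB97M-V/def2-TZVP//B3LYP-D3(BJ)/def2-SVP. Now the swap itself: going from the methyl member to the 2-furyl member raises the barrier in electronic energy above the separated molecules at ωB97M-V/def2-TZVP//B3LYP-D3(BJ)/def2-SVP in the gas phase by 1.1 kcal/mol, from 12.7 kcal/mol to 13.8 kcal/mol.

Next I open each transition state. For the bonds I use one measure: by bond order is meant the Wiberg bond order in the IAO basis, at B3LYP-D3(BJ)/def2-SVP. I place the saddle points on the path: the transition state is early in both members.

I start at C4, the atom that carries the group. H7 arrives there from B7. The two members are about the same in the mean share of their change in bond order that the four forming and breaking bonds have made, the share of its change in bond order that H7-C4 has made and the share of its change in bond order that B7-H7 has made, all at the transition state. Inside one member I can also compare this pair: at the transition state of the methyl member, B7-H7 and H7-C4 are about equally far along.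

Then I turn to N2, the other end of the double bond. H5 arrives there from N5. I take H5-N2 on its own: the share of its change in bond order that H5-N2 has made at the transition state of the 2-furyl member, 48%, is larger than that at the transition state of the methyl member, 41%. Now the bond that H5 leaves. The share of its change in bond order that H5-N5 has made at the transition state of the methyl member, 41%, is smaller than that at the transition state of the 2-furyl member, 48%. I set these two bonds against each other inside each member. H5-N5 and H5-N2 are about equally far along at the transition state of the methyl member, and H5-N5 and H5-N2 are about equally far along at the transition state of the 2-furyl member.

How evenly do the bonds change overall? The synchronicity at the transition state of the methyl member, 0.91, is larger than that at the transition state of the 2-furyl member, 0.83.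

Where does each reaction end? I go to the products, the two amines and the boron-nitrogen fragment: the reaction energy in electronic energy between the separate, relaxed molecules of the two sides at ωB97M-V/def2-TZVP//B3LYP-D3(BJ)/def2-SVP in the gas phase for the methyl member, -26.8 kcal/mol, and that for the 2-furyl member, -26.6 kcal/mol, are about the same.

I take one more look at the pair of barriers: the barrier in electronic energy above the separated molecules at B3LYP-D3(BJ)/def2-SVP in the gas phase for the methyl member, 5.2 kcal/mol, is lower than that for the 2-furyl member, 6.7 kcal/mol.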